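`O=[C:2]=[C:5](Cl)Cl.O=[C:6]=[C:3](Cl)Cl`

Two chlorine atoms sit on C5 and two on C3 in `O=[C:2]=[C:5](Cl)Cl.O=[C:6]=[C:3](Cl)Cl>>O=[C:2]1[C:5](Cl)(Cl)[C:6](=O)[C:3]1(Cl)Cl`. The step drawn here, read from left to right, is a [2+2] cycloaddition of two ketenes to a cyclobutane-1,3-dione. The two reactants are one and the same compound, told apart by their labels. In one molecule C5 is double-bonded to C2, and in the other C3 is double-bonded to C6. C2 and C6 each carry a doubly bonded oxygen as well, which gives each of them two double bonds. The new bonds run crosswise between the molecules. C5-C6 forms, joining a chlorine-bearing carbon to an oxygen-bearing carbon, and C2-C3 forms, joining the other such pair. In the same step C5-C2 drops to a single bond, and C3-C6 drops to a single bond. The product has a new four-membered carbon ring. C2 and C6 stand opposite each other in it, each bearing a carbonyl oxygen, and C5 and C3 stand opposite each other, each bearing two chlorine atoms. Counted from the separated molecules: electronic energies, gas phase, geometries from B3LYP-D3(BJ)/def2-SVP throughout. This step's barrier reads 13.4 kcal/mol at M06-2X/def2-TZVP and 13.0 kcal/mol at ωB97M-V/def2-TZVP, a move by -0.4 kcal/mol. Its class, 51 steps computed alike, has a median of -0.4 kcal/mol for that change, with eight of ten from -1.4 kcal/mol to +0.1 kcal/mol: this step lies inside that span. Little comes from the class's median move, -0.4 kcal/mol, so look to the allowance; the class's median added to the barrier at M06-2X/def2-TZVP estimates the barrier at ωB97M-V/def2-TZVP for a next step computed alike, 1.0 kcal/mol being the allowance: among the steps counted the allowance covered eight of ten or more. This step's own barriers, 13.4 kcal/mol at M06-2X/def2-TZVP and 13.0 kcal/mol at ωB97M-V/def2-TZVP, differ by 0.4 kcal/mol; the sum comes to 13.0 kcal/mol with the median, 0.0 kcal/mol away: within the allowance. This step is one of the 51 steps counted.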